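As drawn, `N[C:5](O)=[O:6].C[O:13][CH2:11]C>>C[O:13][C@:5](N)(O)[O:6][CH2:11]C` is the first reaction and `[H]/N=C(\N[C:2](C)=[CH2:3])[CH2:7]C.[H][H]>>[H]/N=C(\N[CH:2](C)[CH3:3])[CH2:7]C` is the second reaction.

Of carbamic acid exchanging bonds with ethyl methyl ether and an amidine taking up dihydrogen, which has the higher barrier in electronic energy, and which has the higher barrier in free energy?

The first reaction starts from carbamic acid and ethyl methyl ether. In the acid, C5 carries an amino group, a hydroxyl group and a double bond to O6. In the ether, O13 is bonded to a methyl group and to C11, the methylene carbon of an ethyl group.

Four bonds change in the first reaction: two form, one breaks, and one goes from double to single. O13-C5 forms, and the ether oxygen with its methyl group is now attached to the carbon of the acid. C11-O13 breaks, and the ethyl group parts from that oxygen. C11-O6 forms, and the ethyl group is now attached to the oxygen that carried the double bond. C5-O6 drops to a single bond. At the transition state the reacting atoms form a ring of four atoms: O13, C5, O6 and C11. Each of these changing bonds joins a carbon to an oxygen.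

The product of the first reaction holds something that neither starting structure has. The amino group and the hydroxyl group have kept their places on C5, and that carbon now also bears a methoxy group and an ethoxy group. It has four single bonds to four different groups, and the product is drawn with a defined configuration at this carbon. The carbonyl group of the acid is gone, and so is the link between methyl and ethyl through one oxygen.

The second reaction starts from dihydrogen and an amidine. The amidine carbon has a double bond to a nitrogen that bears a hydrogen, a single bond to a second nitrogen, and an ethyl group attached through C7. One of the hydrogens on C7 is H7. The second nitrogen bears a hydrogen and an isopropenyl group, in which C2 carries a methyl group and a double bond to the methylene carbon C3. The atoms of dihydrogen are Ha and Hb.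

Six bonds change in the second reaction: three form, two break, and one goes from double to single. Ha-Hb breaks. C7-H7 breaks. C7-Ha forms, C3-Hb forms and C2-H7 forms. C2-C3 drops to a single bond. At the transition state the reacting atoms form a ring of six atoms: C7, Ha, Hb, C3, C2 and H7.

The hydrogen that arrives on C2 is H7, and it comes from the ethyl group of the amidine. C7 is a methylene carbon at both ends of the drawing, with Ha in the place of H7. The isopropenyl group has become an isopropyl group, and the amidine unit itself is drawn the same on both sides.

Some things are common to the two drawings. In each, every atom on the left reappears on the right, and a double bond of a starting structure is a single bond in the product. The double bond given up joins carbon to oxygen in the first reaction and carbon to carbon in the second. The first reaction moves an ethyl group from one oxygen to another, whereas the second moves a hydrogen between carbons. The groups around the changing bonds differ as well.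

Side by side, in the second reaction a hydrogen is among the atoms whose bonds form or break, in the first reaction none is; both start from two molecules and end as one; the two are paired because their electronic barriers lie within 5.0 kcal/mol, their heavy atoms within three, they share no molecule and are not of one class.

The level is ωB97M-V/def2-TZVP on geometries from B3LYP-D3(BJ)/def2-SVP in the gas phase throughout; each barrier is counted from the separated molecules. Zero-point and thermal terms come from a frequency calculation at B3LYP-D3(BJ)/def2-SVP, at 298.15 K.

The barrier of the first reaction, kind by kind, in kcal/mol: 78.7 (electronic energy), 78.5 (with zero-point energy), 78.0 (enthalpy), 91.0 (free energy, harmonic, 1 atm), 89.4 (free energy, low modes after Grimme, 1 M).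

From electronic energy to free energy, the second reaction's barrier in kcal/mol reads 80.5 (electronic energy), 81.6 (zero-point energy added), 79.4 (enthalpy), 89.9 (free energy, harmonic, 1 atm), 87.5 (free energy, low modes after Grimme, 1 M).

From 1 atm to 1 M both free-energy barriers fall by 1.9 kcal/mol at 298.15 K (RT ln 24.46): in each reaction two molecules become one saddle point. What is left of the last step once the standard state is set aside, +0.3 in the first reaction and -0.5 kcal/mol in the second, is the low modes' treatment after Grimme.

The second reaction's barrier is the higher by 1.8 kcal/mol in electronic energy and the lower by 1.9 kcal/mol in free energy (low modes after Grimme, 1 M): the two have changed places. Zero-point energy gives -1.3, the step to enthalpy +1.7, the step to free energy +2.5 and the last step +0.8 kcal/mol to the first reaction's barrier less the second's; a plus raises the first reaction's barrier against the second's. Of the four steps the step to free energy moves the gap most; among pairs of this kind (a hydrogen at the changing bonds in one reaction alone; both from two molecules to one) chosen as this one is, computed alike, in which one step leads at all, it is that step in 42 of every 100; the parts of the step to free energy and of zero-point energy have opposite signs. Going from enthalpy to free energy (harmonic, 1 atm) moves the first reaction's barrier by +13.0 and the second reaction's by +10.5 kcal/mol: the first reaction's step is the higher by 2.5 kcal/mol. Of the first reaction's step of +13.0 kcal/mol from enthalpy to free energy (harmonic, 1 atm), translation gives +10.8, rotation +5.8, the vibrations -3.6 kcal/mol. The second reaction: translation +8.3, rotation +1.0, vibrations +1.2 kcal/mol: together the step of +10.5 kcal/mol from enthalpy to free energy (harmonic, 1 atm). From the motion of whole molecules (translation and rotation) come 7.3 kcal/mol between the two steps, and 4.8 kcal/mol of that is taken back by the vibrations; the larger of the two differences comes from the motion of whole molecules in 82 of 100 pairs of this kind in which this step leads. In this pair the two zero-point steps stand the other way round; in 67 of 100 pairs of this kind the zero-point step is the lower where a hydrogen is among the atoms whose bonds form or break; this share is counted over all pairs of the kind, and asks only which zero-point step is the lower.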